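What could the forecaster see, and what not? The forecaster could see the structures of the step, the bonds that change, the level and the medium, and it saw no number of the calculation. The step as drawn is `Cl[C:5]([CH:3]=[CH2:1])=[CH2:7].Fc1cc(F)cc(C[CH:4]=[O:6])c1>>Fc1cc(F)cc(C[C@@H:4]2[CH2:7][C:5](Cl)=[CH:3][CH2:1][O:6]2)c1`.

As drawn, from left to right, this step is a hetero-Diels-Alder reaction of a diene with a heterodienophile.

Partner A is `[CH2:1]=[CH:3][C:5](=[CH2:7])Cl`, which bears C1, C3, C5 and C7, and partner B is `[O:6]=[CH:4]Cc1cc(F)cc(F)c1`, which bears C4 and O6. C7 becomes bonded to C4 and C1 becomes bonded to O6, so a ring of six atoms closes, with the chlorine on C5 and the difluorobenzyl group on C4. C5-C3 rises to a double bond, while C7-C5, C3-C1 and C4-O6 each drop to a single bond.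

How hard should this step be? The forecaster judged a thermal reaction of an unactivated aldehyde to be demanding. It reasoned that a carbonyl group should be a poor partner without a Lewis acid. It thought the chlorine only a mild help to the diene. The forecaster inferred its figure for the barrier from these points.

What should the saddle point look like? The forecaster reasoned that the chlorine on C5 would polarise the diene. It expected C7 to be the more nucleophilic end, ready to attack the electrophilic C4. The forecaster concluded that C7-C4 should be considerably more developed than C1-O6. It argued that oxygen should form its bond late. It guessed a length for each of the two bonds, with C1-O6 the longer. The forecaster pictured a moderately exothermic step with a central transition state.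

How high is the climb, then? The level is ωB97M-V/def2-TZVP//B3LYP-D3(BJ)/def2-SVP in the gas phase, the energies are given in electronic energy and a barrier is counted from the separated molecules, unless something else is named. The calculation assigns the step a -30.3 kcal/mol reaction energy at ωB97M-V/def2-TZVP//B3LYP-D3(BJ)/def2-SVP in the gas phase, in electronic energy, between the separate, relaxed molecules of the two sides. For the climb itself, a first figure is a barrier of 17.2 kcal/mol at B3LYP-D3(BJ)/def2-SVP in the gas phase, in electronic energy, above the separated molecules. Next comes a barrier of 22.9 kcal/mol at ωB97M-V/def2-TZVP//B3LYP-D3(BJ)/def2-SVP in the gas phase, in electronic energy, above the separated molecules. The blind forecast of 28.0 kcal/mol for the barrier in electronic energy above the separated molecules at ωB97M-V/def2-TZVP//B3LYP-D3(BJ)/def2-SVP in the gas phase turned out 5.1 kcal/mol too high.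

What does the climb cost each partner? The electronic distortion energy of partner B at B3LYP-D3(BJ)/def2-SVP in the gas phase, 14.7 kcal/mol, is smaller than that of partner A, 25.7 kcal/mol. Set against that cost stands an electronic interaction energy of -23.3 kcal/mol between the two distorted partners at the transition state at B3LYP-D3(BJ)/def2-SVP in the gas phase.

And the frontier orbitals of the two partners? The gap from the HOMO of partner A to the LUMO of partner B at B3LYP-D3(BJ)/def2-SVP, 5.7 eV, and the gap from the HOMO of partner B to the LUMO of partner A at B3LYP-D3(BJ)/def2-SVP, 5.7 eV, are about the same.

How long are the two new bonds at the saddle point? The optimised structure has C7-C4 at 2.02 Å at the transition state. The forecast of 2.05 Å for C7-C4 turned out 0.03 Å too long, which counts as a hit. At the oxygen end it has C1-O6 at 2.08 Å. The forecast of 2.50 Å for C1-O6 turned out 0.42 Å too long. The path ends with C7-C4 at 1.53 Å at the product end of the path and C1-O6 at 1.41 Å.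

How far have the bonds come? The charges are IAO charges and the bond orders are of Wiberg's kind, in the IAO basis, at B3LYP-D3(BJ)/def2-SVP. The two new bonds show a bond order of 0.48 for C7-C4 at the transition state and a bond order of 0.32 for C1-O6. Within the diene, the calculation has a bond order of 1.37 for C5-C3, a bond order of 1.39 for C7-C5 and a bond order of 1.50 for C3-C1. The carbonyl group shows a bond order of 1.45 for C4-O6. C7-C4 stands at 49% of its change in bond order, and C1-O6 stands at 33% of its change in bond order. The two forming bonds have made 41% of their change in bond order on average. The same structure has a synchronicity of 0.81 at the transition state. Partner A has given up 0.21 e of charge at the transition state, and partner B has taken up 0.21 e of charge at the transition state. The path runs in one stage.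

The blind forecast that the transition state would be central holds: the saddle point is central.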